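Which bonds change when ethanal meets the tert-butyl imine of methanal, and how far is the barrier of that step corrected? In ethanal, `C[CH:7]=[O:6]`, the carbonyl carbon C7 bears a methyl group and a hydrogen and is double-bonded to O6, and O6 bears nothing further. In the imine, `C=[N:1][C:8](C)(C)C`, N1 is double-bonded to a methylene end and single-bonded to C8, and C8 bears three methyl groups: this is the tert-butyl group. The reaction as drawn is `C[CH:7]=[O:6].C=[N:1][C:8](C)(C)C>>C=[N:1][CH:7](C)[O:6][C:8](C)(C)C`. This step is classed by the bonds that change in it: a carbon-nitrogen bond forms, a carbon-oxygen bond forms, a carbon-nitrogen bond breaks and a carbon-oxygen double bond becomes a single bond; the other members are steps that start from two molecules, taken from a public data set and computed anew, that share this pattern. The class takes in which changing bonds share an atom and leaves out all else in a structure; in size the members go up to 10 non-hydrogen atoms.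

Here the aldehyde and the imine give one molecule. N1-C7 forms between the imine nitrogen and the carbonyl carbon. C8-N1 breaks and C8-O6 forms, and the tert-butyl group passes from the nitrogen to the carbonyl oxygen. C7-O6 drops to a single bond. At the saddle point the reacting atoms N1, C7, O6 and C8 form a ring of four atoms. In the product, `C=[N:1][CH:7](C)[O:6][C:8](C)(C)C`, N1-C7 and C8-O6 are the new bonds: C7 now bears N1, O6, a methyl group and a hydrogen, O6 is an ether oxygen between C7 and C8, and N1 bears C7 in place of C8.

Both barriers count from the separated molecules, at B3LYP-D3(BJ)/def2-SVP, with geometries and harmonic frequencies of that level, as ideal gases at 298.15 K and 1 atm each; in this class two molecules meet at the saddle point. To reach a free energy of activation the electronic barrier is corrected for zero-point energy, for thermal enthalpy and, through minus the temperature times its change, for entropy. A correction of +13.2 kcal/mol leads from this step's barrier of 56.4 kcal/mol in electronic energy to 69.6 kcal/mol in free energy. At the saddle point the two partners travel and tumble as one body; the free motion that is lost shows in the entropy term, +13.1 kcal/mol by itself. Among 120 steps of this class the correction runs from +11.8 kcal/mol to +15.4 kcal/mol in four cases of five, with +14.0 kcal/mol as its median; the step told here lies inside that range. The rule to carry over: electronic barrier plus 14.0 kcal/mol gives the barrier in free energy, within 2.2 kcal/mol for at least four in five counted steps. Tried on this step: 56.4 kcal/mol and 14.0 kcal/mol add up to 70.4 kcal/mol; the calculation gives 69.6 kcal/mol: 0.8 kcal/mol off, inside the margin. B3LYP-D3(BJ)/def2-SVP puts this step's electronic barrier too low: on the same geometries ωB97M-V/def2-TZVP gives 63.8 kcal/mol.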